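Start with what you can read off the drawing, the groups on and next to the reacting atoms: `N#C[C:5]1=[C:6](C#N)[C@H:3]2[CH2:11][CH2:2][C@@H:1]1[CH:9]=[C:8]2c1ccccn1>>N#C[c:5]1[c:6](C#N)[cH:3][c:8](-c2ccccn2)[cH:9][cH:1]1.[CH2:11]=[CH2:2]`. The step drawn here, read from left to right, is a retro-Diels-Alder loss of an alkene from a bicyclooctadiene to an arene.

What do you see in the reactant? Three bridges join two bridgehead carbons, C1 and C3, and each of these carries one hydrogen. One bridge is the double bond C5-C6, with a cyano group on each of its two carbons; C5 is joined to C1, and C6 is joined to C3. A second bridge is the double bond C8-C9. C8, joined to C3, carries a pyridine ring, attached through the ring carbon next to the nitrogen, and C9, joined to C1, carries one hydrogen. The third bridge is saturated: two methylene carbons, C2 on C1 and C11 on C3, linked by the single bond C2-C11. What sits on this bridge? Hydrogens alone, two on each carbon.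

Which bonds change? Two bonds break, C3-C11 and C1-C2, and they are the two that tie the saturated bridge to the bridgeheads. C2-C11 rises to a double bond, and those two carbons depart as ethene, `C=C`. And the six carbons that stay behind? C1, C5, C6, C3, C8 and C9 make up the new benzene ring of `N#C[c:5]1[cH:1][cH:9][c:8](-c2ccccn2)[cH:3][c:6]1C#N`, in which C1, C3 and C9 each bear one hydrogen, C5 and C6 bear the cyano groups and C8 bears the pyridine ring. C3-C6, C3-C8, C5-C1 and C1-C9, single bonds in the reactant, gain double-bond character, and C5-C6 and C8-C9, double bonds in the reactant, become bonds of that ring.

B3LYP-D3(BJ)/def2-SVP, gas phase, for energies, geometries and harmonic frequencies alike; in this class one molecule passes through the saddle point, and both barriers count from the reactant at its lowest located minimum. The energy that vibrations keep at absolute zero, the zero-point energy, differs between starting point and saddle point: that difference is added. A correction of -3.0 kcal/mol leads from 30.6 kcal/mol in electronic energy to 27.6 kcal/mol with zero-point energy. Four in five of 113 counted reactions of the class show a correction from -3.0 kcal/mol to -2.5 kcal/mol, median -2.7 kcal/mol. Taking 2.7 kcal/mol off the electronic barrier of each of these reactions gave the one with zero-point energy to within 0.3 kcal/mol in at least four cases in five: the margin to keep. 30.6 kcal/mol less 2.7 kcal/mol leaves 27.9 kcal/mol; computed: 27.6 kcal/mol; the gap, 0.3 kcal/mol, lies inside the margin.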